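`C1CC1[S@:3]([S:6][CH3:5])=[O:9]`

Look at the left-hand side with me, and start from the sulfur called S3. It carries a cyclopropyl group and a doubly bonded oxygen, O9, and its third neighbour is a second sulfur, S6. That second sulfur bears a methyl group, with carbon C5, and one of the three methyl hydrogens is named H5. So you have an oxygen on one sulfur and a methyl group on the next sulfur along the chain. Here is the reaction as drawn: `C1CC1[S@:3]([S:6][CH3:5])=[O:9]>>[CH2:5]=[S:6].C1CC1[S:3][OH:9]`. As drawn, from left to right, this step is a syn elimination of a thiosulfinate over five centres, giving a thiocarbonyl compound and a sulfenic acid.

Now read the right-hand side, and you see two molecules. One holds C5 and S6, with C5 carrying its two remaining hydrogens. The other keeps the cyclopropyl group on S3, and O9 now carries the former H5. You can therefore name the changes yourself: H5-O9 forms, H5-C5 breaks, S6-S3 breaks, S3-O9 drops to a single bond, and C5-S6 rises to a double bond.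

To walk the path you need two conventions. Unless the sentence names something else, read every energy as electronic energy at B3LYP-D3(BJ)/def2-SVP in the gas phase and every barrier as measured from the minimum at the reactant end of the path. In the same way, by bond order is meant the Wiberg bond order in the IAO basis.

Take H5 with its two partners, C5 and O9, and take S6-S3 beside them. Once 1% of the stretch of the path in which the bonds change lies behind, the electronic energy at B3LYP-D3(BJ)/def2-SVP in the gas phase has come to 1.6 kcal/mol above the minimum at the reactant end of the path; H5-O9 measures 1.95 Å (bond order 0.06), H5-C5 measures 1.11 Å (0.89), S6-S3 measures 2.32 Å (0.70).

Where does the transition state lie? The transition state is reached at 61% of the stretch of the path in which the bonds change. Stay at that point and look again at H5, C5, O9, S6 and S3. Once 61% of the stretch of the path in which the bonds change lies behind, the electronic energy at B3LYP-D3(BJ)/def2-SVP in the gas phase has come to 19.1 kcal/mol above the minimum at the reactant end of the path; H5-O9 measures 1.17 Å (bond order 0.51), H5-C5 measures 1.44 Å (0.38), S6-S3 measures 2.59 Å (0.41).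

How high is the climb to that point? The calculation gives a 19.1 kcal/mol barrier at B3LYP-D3(BJ)/def2-SVP in the gas phase, in electronic energy, above the minimum at the reactant end of the path. Right beside it stands a 30.4 kcal/mol barrier at ωB97M-V/def2-TZVP//B3LYP-D3(BJ)/def2-SVP in the gas phase, in electronic energy, above the minimum at the reactant end of the path.

Now turn to the move of H5 from C5 to O9. Do H5-C5 and H5-O9 change together or one after the other? Along the path H5-C5 and H5-O9 change together. H5-C5 and H5-O9 are about equally far along at the transition state.

What of S6-S3 at the transition state, set beside H5-O9? H5-O9 and S6-S3 are about equally far along at the transition state.

How far have H5-O9, H5-C5 and S6-S3 come at the transition state? At the transition state the three forming and breaking bonds stand, on average, at 62% of their change in bond order; under 40% counts as early and over 60% as late, so it is late; the per cent of the stretch measures something else, the place on the way. The path has a single stage.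

The path goes on beyond the point at 61% of the stretch of the path in which the bonds change: the energy there is still 3.5 kcal/mol above the minimum at the product end of the path. For the whole step you have a 15.6 kcal/mol reaction energy at B3LYP-D3(BJ)/def2-SVP in the gas phase, in electronic energy, between the minima at the two ends of the path. A basis as small as def2-SVP describes oxidised sulfur poorly. With the geometries unchanged, a better level, ωB97M-V/def2-TZVP, gives this step a reaction energy of +25.8 kcal/mol.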